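`C[C:7](=[O:4])[N:6](C)[Si:8](C)(C)C1OCCO1`

The structures as drawn put the reacting atoms in a compact arrangement. Si8 sits on N6 and carries two methyl groups and one carbon of a five-membered ring, and that carbon bears both ring oxygens. N6 also carries a methyl group and is joined to C7, which bears a methyl group and a double bond to O4. The step is `C[C:7](=[O:4])[N:6](C)[Si:8](C)(C)C1OCCO1>>C/[C:7]([O:4][Si:8](C)(C)C1OCCO1)=[N:6]\C`. As drawn, from left to right, this step is a 1,3-shift of a silyl group from nitrogen to oxygen. Drawn this way, Si8-O4 forms and Si8-N6 breaks, while C7-O4 drops to a single bond and N6-C7 rises to a double bond.

The forecaster pictured silicon bound to N6 and O4 at once at the saddle point. It reasoned that silicon would readily widen its coordination. The forecaster thought that the acetal carbon should make silicon more electrophilic. The small ring closed through C7 should still cost energy, the forecaster's argument ran. A barrier was therefore expected to remain. The forecaster reasoned that the new silicon-oxygen bond would outweigh the lost silicon-nitrogen bond, and that the amide stabilisation given up would roughly cancel this gain. The product was expected to lie above the reactant.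

How high is the saddle point? Throughout, energies are given in electronic energy at ωB97M-V/def2-TZVP//B3LYP-D3(BJ)/def2-SVP in the gas phase, unless something else is named, and a barrier is counted from the reactant at its lowest located minimum. The calculation gives a barrier of 14.4 kcal/mol in electronic energy above the reactant at its lowest located minimum at ωB97M-V/def2-TZVP//B3LYP-D3(BJ)/def2-SVP in the gas phase. The blind forecast of 24.0 kcal/mol for the barrier in electronic energy above the reactant at its lowest located minimum at ωB97M-V/def2-TZVP//B3LYP-D3(BJ)/def2-SVP in the gas phase lies 9.6 kcal/mol over the calculated value.

The same saddle point can be quoted in other kinds of energy. The first of these is a barrier of 13.8 kcal/mol in electronic energy with zero-point energy above the reactant at its lowest located minimum at ωB97M-V/def2-TZVP//B3LYP-D3(BJ)/def2-SVP in the gas phase. Next comes a barrier of 13.4 kcal/mol in enthalpy above the reactant at its lowest located minimum at ωB97M-V/def2-TZVP//B3LYP-D3(BJ)/def2-SVP in the gas phase. The free energy of activation is the difference in free energy between the transition state and the reactant, the quantity that enters the rate of a step. The harmonic treatment yields a barrier of 13.9 kcal/mol in free energy (harmonic, 1 atm) above the reactant at its lowest located minimum at ωB97M-V/def2-TZVP//B3LYP-D3(BJ)/def2-SVP in the gas phase. Treating the low modes after Grimme yields a barrier of 14.1 kcal/mol in free energy (low modes after Grimme, 1 atm) above the reactant at its lowest located minimum at ωB97M-V/def2-TZVP//B3LYP-D3(BJ)/def2-SVP in the gas phase. The molar standard state gives a barrier of 13.9 kcal/mol in free energy (harmonic, 1 M) above the reactant at its lowest located minimum at ωB97M-V/def2-TZVP//B3LYP-D3(BJ)/def2-SVP in the gas phase, and with the Grimme treatment a barrier of 14.1 kcal/mol in free energy (low modes after Grimme, 1 M) above the reactant at its lowest located minimum at ωB97M-V/def2-TZVP//B3LYP-D3(BJ)/def2-SVP in the gas phase.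

The count also needs a starting point. One molecule reacts here, so there are no separated partners to count from. The minimum at the reactant end of the path is a starting point of its own, and from it the calculation has a barrier of 14.4 kcal/mol in electronic energy above the minimum at the reactant end of the path at ωB97M-V/def2-TZVP//B3LYP-D3(BJ)/def2-SVP in the gas phase.

The step leads to the silyl group on oxygen. The geometry level has a reaction energy of 7.2 kcal/mol in electronic energy between the minima at the two ends of the path at B3LYP-D3(BJ)/def2-SVP in the gas phase. The path ends with a reaction energy of 5.0 kcal/mol in electronic energy between the minima at the two ends of the path at ωB97M-V/def2-TZVP//B3LYP-D3(BJ)/def2-SVP in the gas phase. The separate molecules show a reaction energy of 3.6 kcal/mol in electronic energy between the separate, relaxed molecules of the two sides at ωB97M-V/def2-TZVP//B3LYP-D3(BJ)/def2-SVP in the gas phase. The blind forecast of 3.0 kcal/mol for the reaction energy in electronic energy between the separate, relaxed molecules of the two sides at ωB97M-V/def2-TZVP//B3LYP-D3(BJ)/def2-SVP in the gas phase lies 0.6 kcal/mol under the calculated value and counts as a hit.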